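`[Cl-:3].CC(C)[CH2:8][S+:7](C)C`

Cl3-C8 forms and C8-S7 breaks: those are the two bonds a chemist has to watch here, and everything else in the drawing stays as it is. Written out, the reaction is `[Cl-:3].CC(C)[CH2:8][S+:7](C)C>>CC(C)[CH2:8][Cl:3].C[S:7]C`. As drawn, from left to right, this step is a bimolecular nucleophilic substitution at an onium salt by an anion.

On the left stand two partners, the chloride anion `[Cl-:3]` and the sulfur salt `CC(C)[CH2:8][S+:7](C)C`. S7 is the positive centre of that salt and holds three carbons: two methyl groups and the methylene carbon C8. C8 in turn is joined to a carbon that bears two methyl groups of its own, a branched chain of four carbons in all. Cl3 has no bond to anything on the left. On the right stand two neutral molecules, `CC(C)[CH2:8][Cl:3]` and `C[S:7]C`. One is the same branched chain with Cl3 on C8, the other is S7 with its two methyl groups. So S7 goes from three bonds to carbon to two, Cl3 goes from none to one, and C8 trades one neighbour for another while its count of bonds stays the same. Both changing bonds sit on the same carbon, so C8 is the atom to keep an eye on. The methyl groups on S7 and the branched end of the chain take no part in the list of changes.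

Anyone weighing up this swap wants to know what it costs in energy and where on the path the top sits. Here the level is B3LYP-D3(BJ)/ma-def2-SVP (with p functions on hydrogen) in a conductor-like polarizable continuum model of acetonitrile, energies are told in electronic energy and a barrier is measured from the complex of the two partners, save where something else is named; the geometries were optimised in that medium too. By bond order is meant the Wiberg bond order in the IAO basis. The path has a single stage.

Take C8 and the two atoms it is dealing with, Cl3 and S7: at 26% of the stretch of the path in which the bonds change, the electronic energy at B3LYP-D3(BJ)/ma-def2-SVP (with p functions on hydrogen) in a conductor-like polarizable continuum model of acetonitrile is 19.5 kcal/mol above the complex of the two partners, with Cl3-C8 at 2.71 Å (bond order 0.13), C8-S7 at 2.28 Å (0.67).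

Where does the transition state lie? The transition state comes at 57% of the stretch of the path in which the bonds change. How far have the bond changes come by then? Judged by how far the bond changes have come at the transition state, 57% on average (under 40% early, over 60% late), the transition state is central; the per cent of the stretch says where it lies on the way, which is another measure.

How high is that point? The calculation gives a barrier of 26.0 kcal/mol in electronic energy above the complex of the two partners at B3LYP-D3(BJ)/ma-def2-SVP (with p functions on hydrogen) in a conductor-like polarizable continuum model of acetonitrile. Beside it stands a barrier of 29.7 kcal/mol in electronic energy above the complex of the two partners at ωB97M-V/def2-TZVP//B3LYP-D3(BJ)/ma-def2-SVP (with p functions on hydrogen) in a conductor-like polarizable continuum model of acetonitrile.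

Now Cl3 and S7 on C8 once more: at 99% of the stretch of the path in which the bonds change, the electronic energy at B3LYP-D3(BJ)/ma-def2-SVP (with p functions on hydrogen) in a conductor-like polarizable continuum model of acetonitrile is 17.8 kcal/mol above the complex of the two partners, with Cl3-C8 at 1.94 Å (bond order 0.87), C8-S7 at 3.00 Å (0.04).

From the point at 99% of that stretch the energy has 9.1 kcal/mol yet to fall to the minimum at the product end of the path. The step comes out with an 8.7 kcal/mol reaction energy in electronic energy between the minima at the two ends of the path at B3LYP-D3(BJ)/ma-def2-SVP (with p functions on hydrogen) in a conductor-like polarizable continuum model of acetonitrile.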